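In `C[C:3]#[N+:7][CH2-:4].Clc1cccc([C:5]#[N:1])c1>>C[C:3]1=[N:7][CH2:4][N:1]=[C:5]1c1cccc(Cl)c1` two bonds have to form, C3-C5 and C4-N1, and none is broken in the drawing. The molecule `[CH2-:4][N+:7]#[C:3]C` supplies C3, N7 and C4, a chain of three atoms with a methyl group on C3 and a methylene end at C4. The cyano compound `[N:1]#[C:5]c1cccc(Cl)c1` supplies C5 and N1. The two ends of the chain close onto the two atoms of the cyano group, and five atoms make up the new ring of `C[C:3]1=[N:7][CH2:4][N:1]=[C:5]1c1cccc(Cl)c1`. C5-N1, drawn triple in the cyano group, is drawn double in that ring, and C3-N7 likewise goes from triple to double.

The second member replaces `[N:1]#[C:5]c1cccc(Cl)c1` by `COC[C:5]#[N:1]`, leaves `[CH2-][N+]#CC` as it is, and ends at `COC[C:5]1=[N:1][CH2:4][N:7]=[C:3]1C`. The one change is the group on C5: 3-chlorophenyl in one member, methoxymethyl in the other. C5 gains a bond in the reaction, and the group stands directly on it. N1, the other atom of the cyano group, carries no group of its own and stands one bond away from the change.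

What does this exchange do to the barrier? How long is C3-C5, the bond that ends on the substituted atom, at each transition state, and how long is C4-N1, the bond at the other end of the cyano group? What charges do the atoms of these bonds carry? Where does each reaction end?

What follows is electronic energy at ωB97M-V/def2-TZVP on geometries from B3LYP-D3(BJ)/def2-SVP in the gas phase wherever nothing else is named, with each barrier counted from the separated molecules. On the barrier itself, from the methoxymethyl member to the 3-chlorophenyl member the barrier in electronic energy above the separated molecules at ωB97M-V/def2-TZVP//B3LYP-D3(BJ)/def2-SVP in the gas phase goes up by 1.5 kcal/mol, from 5.1 kcal/mol to 6.6 kcal/mol.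

The transition states come next, with C3-C5 as the bond to inspect, then C4-N1, then the charges on their atoms. By bond order is meant the Wiberg bond order in the IAO basis, by charge the IAO charge, at B3LYP-D3(BJ)/def2-SVP. Placed next to each other in the optimised structures, the two members are about the same in the C3-C5 distance, the C4-N1 distance, the charge on C3, the charge on C4, the charge on C5 and the charge on N1, all at the transition state. As for the position along the path, the transition state is early in both members.

Each path ends at its ring product, and there the reaction energy in electronic energy between the separate, relaxed molecules of the two sides at ωB97M-V/def2-TZVP//B3LYP-D3(BJ)/def2-SVP in the gas phase for the 3-chlorophenyl member, -66.3 kcal/mol, is higher than that for the methoxymethyl member, -67.7 kcal/mol. Read at the level of the geometries themselves, the barrier in electronic energy above the separated molecules at B3LYP-D3(BJ)/def2-SVP in the gas phase for the methoxymethyl member, 2.2 kcal/mol, is lower than that for the 3-chlorophenyl member, 4.1 kcal/mol.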